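`N[C:3](=O)[CH2:6]/[N:4]=[N:1]/O`

The bonds of this step change in a ring of four atoms at the saddle point, C3, C6, N4 and N1, and the reaction as drawn is `N[C:3](=O)[CH2:6]/[N:4]=[N:1]/O>>N[C:3](=O)[N:1](O)[N:4]=[CH2:6]`. A carbon-nitrogen bond forms, a carbon-carbon bond breaks, a carbon-nitrogen single bond becomes a double bond and a nitrogen-nitrogen double bond becomes a single bond: this pattern the step shares with the other members of its class, steps that start from one molecule, all from a public data set, all recomputed at one level. For the class it counts which bonds change and which of them share an atom, nothing else in the molecule; no member has more than 10 non-hydrogen atoms. The reactant is an open chain, neutral as drawn, with an amide group at one end and a hydroxyl group at the other. C3 is the amide's carbonyl carbon: it carries the carbonyl oxygen and an amino group, and its third partner is the methylene carbon C6. C6 bears two hydrogens and its remaining bond runs to N4, a nitrogen with no hydrogen on it. N4 is double-bonded to N1, and N1 carries the hydroxyl group, with C6 and that group drawn trans across the double bond. In the step C6-C3 breaks and C3-N1 forms, while C6-N4 rises to a double bond and N1-N4 drops to a single bond. C3 is now bonded to two nitrogens, the amino nitrogen and N1. N1 now bears three groups on single bonds: C3, the hydroxyl group and N4. C6 is now a methylene end, double-bonded to N4. One level throughout, B3LYP-D3(BJ)/def2-SVP, gas phase, geometries and harmonic frequencies included; in this class one molecule passes through the saddle point; each barrier is taken from the minimum at the reactant end of the path. The zero-point energy is the vibrational energy left at absolute zero; the saddle point's share less the starting point's is added to the electronic barrier. -2.9 kcal/mol: that is the correction of this step, whose barrier is 74.6 kcal/mol in electronic energy and 71.7 kcal/mol with zero-point energy. Over 31 counted steps of the class: a median correction of -2.1 kcal/mol, -2.9 kcal/mol to -1.4 kcal/mol for four in five; this step's correction lies at the lower end of that range. For a further step of the class: its electronic barrier less 2.1 kcal/mol, margin 0.8 kcal/mol: enough in at least four of five counted steps. What the median correction gives here, 72.5 kcal/mol, misses the computed 71.7 kcal/mol by 0.8 kcal/mol: inside the margin.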